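Look at what sits on the reacting atoms in `C[C:8](C)=[S+:5][O-:9].COc1ccc([C:2]#[CH:4])cc1>>COc1ccc([C:2]2=[CH:4][O:9][S:5][C:8]2(C)C)cc1`. C8 carries two methyl groups and is double-bonded to S5, and S5 in turn carries O9. As drawn, S5 has a formal plus charge and O9 a formal minus charge. That makes a chain of three atoms, C8, S5 and O9, with a carbon bearing no hydrogen at one end and an oxygen at the other.

The other partner is a terminal alkyne. C4 is the end carbon and holds one hydrogen. C2 is the inner carbon and holds a benzene ring, which has a methoxy group on the ring carbon opposite the alkyne.

Now count bonds. C8 has four as drawn, two to the methyl carbons and two to S5, so a new bond at C8 costs it one of the two to S5. C2 has three bonds to C4 and one to the benzene ring, so a new bond at C2 leaves it two bonds to C4. C4 is in the same position, with its hydrogen in place of the ring. O9 has one bond and room for a second.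

The drawn product shows how the ends pair up: C8 goes to C2, and O9 goes to C4. Two new bonds form in the same step, C8-C2 and O9-C4. The dimethyl carbon therefore lands next to the carbon bearing the benzene ring, and the oxygen lands on the carbon bearing the hydrogen. The product is a five-membered ring of C2, C4, O9, S5 and C8, and it has no formal charges as drawn. The methyl groups, the hydrogen on C4 and the methoxy group all stay where they were. At the saddle point the reacting atoms form a ring of five atoms.

Each number in a solvent rests on single points at the gas-phase geometries, in electronic energy at B3LYP-D3(BJ)/def2-SVP, and is set against the gas phase; the barrier is counted from the complex of the two partners; up to 0.5 kcal/mol counts as about the same. For this step the calculation gives a barrier of 22.2 kcal/mol in the gas phase. In the conductor-like model acetonitrile raises the barrier by 2.6 kcal/mol and toluene raises it by 1.4 kcal/mol. In SMD acetonitrile raises the barrier by 2.0 kcal/mol and toluene raises it by 0.9 kcal/mol. Between the conductor-like model and SMD the barrier differs most for acetonitrile: by 0.6 kcal/mol, SMD's being the lower. By charge is meant the IAO charge. The labelled atoms are C8, S5 and O9 of the three-atom chain and C2 and C4 of the alkyne; at them C8-C2 and O9-C4 form, C8-S5 drops to a single bond and C2-C4 drops to a double bond. Signs aside, the labelled atoms bear 0.50 e less charge at the transition state than at the reactant end of the path. In every 100 steps computed alike whose labelled atoms bear over 0.10 e less charge, signs aside, at the transition state, acetonitrile in the conductor-like model lowers the barrier in 31, raises it in 34 and leaves it about the same in 35: this step belongs to the 34 with the higher barrier; in SMD acetonitrile raises this step's barrier. Oxidised sulfur needs a larger basis than def2-SVP. On the same geometries the more reliable ωB97M-V/def2-TZVP gives this step a gas-phase barrier of 31.1 kcal/mol.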